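A hydroxyl group, an alkene carbon and a charged carbon-nitrogen unit sit around the reacting atoms of this molecule: `C=[C:5](C)[CH:4](O)[C-:7]=[NH2+:9]>>C=[C:5](C)/[C:7]([NH2:9])=[CH:4]/O`. This step is classed by the bonds that change in it: a carbon-carbon bond forms, a carbon-carbon bond breaks, a carbon-carbon single bond becomes a double bond and a carbon-nitrogen double bond becomes a single bond; the other members are steps that start from one molecule, taken from a public data set and computed anew, that share this pattern. For the class it counts which bonds change and which of them share an atom, nothing else in the molecule; no member has more than 10 non-hydrogen atoms.

The reactant `C=[C:5](C)[CH:4](O)[C-:7]=[NH2+:9]` is a neutral molecule with two formal charges side by side. C4 is the hub: it bears the hydroxyl group and one hydrogen, and it is bonded to both C5 and C7. C5 is the inner carbon of an alkene, with a methyl group and a doubly bonded methylene end beside its bond to C4. C7 is drawn with a formal negative charge and two neighbours, C4 and N9. N9 carries two hydrogens and the formal positive charge, and it is doubly bonded to C7. In this step the C5-C4 bond breaks and the C7-C5 bond forms, which hands the alkene carbon from C4 to the neighbouring C7. The C7-N9 bond drops to a single bond and the C7-C4 bond rises to a double bond. At the saddle point C4, C5 and C7 form a ring of three atoms and N9 lies outside it. In the product `C=[C:5](C)/[C:7]([NH2:9])=[CH:4]/O` the formal charges are gone: C7 now bears an amino group and the alkene carbon C5, and C4 bears the hydroxyl group and its hydrogen.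

Gas phase, electronic energies, barriers from the minimum at the reactant end of the path; the geometries come from B3LYP-D3(BJ)/def2-SVP. 28.8 kcal/mol at B3LYP/def2-SVP, 28.7 kcal/mol at B3LYP-D3(BJ)/def2-SVP: this step's barrier moves by -0.1 kcal/mol between the two. The 137 steps of its class computed alike show +0.2 kcal/mol in the median for that change, eight of ten between -0.4 kcal/mol and +0.6 kcal/mol: this step lies inside that span. In the median the class hardly moves, by +0.2 kcal/mol: what matters is the allowance; take the barrier at B3LYP/def2-SVP of a next step computed alike and add the median of its class; the barrier at B3LYP-D3(BJ)/def2-SVP should lie within 0.6 kcal/mol of that: the sum lay that near in eight of ten or more of the steps counted. Taken as it is, this step's barrier at B3LYP/def2-SVP misses the one at B3LYP-D3(BJ)/def2-SVP by 0.1 kcal/mol; with the median added it reads 29.0 kcal/mol and misses by 0.3 kcal/mol: within the allowance; on this step the median added makes the miss larger, not smaller. This step belongs to the 137 steps counted.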